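`Clc1ccc(C2([S@@H+:9][SiH2-:8])CC2)cc1`

Si8-H9 is the bond to be made and S9-H9 the bond to be broken in `Clc1ccc(C2([S@@H+:9][SiH2-:8])CC2)cc1>>Clc1ccc(C2([S:9][SiH3:8])CC2)cc1`. The step drawn here, read from left to right, is a shift of a hydrogen from sulfur to silicon in the Lewis adduct of a silylene with a single thiol molecule, the second half of the insertion into the S-H bond, computed in the gas phase.

What is the reactant? It is one species with two formal charges of opposite sign on neighbouring atoms. S9 bears the plus charge and has three bonds: to H9, to Si8 and to a carbon of a three-membered carbon ring. Si8 bears the minus charge and has three bonds: to S9 and to two hydrogens.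

What else stands on that ring carbon? It carries a para-chlorophenyl group, and its two remaining bonds lead to the two methylene carbons of the ring.

Which atom changes its partner? H9 is bonded to S9 at the start and to Si8 at the end, and these two atoms are direct neighbours in the reactant.

What is new in the product? The new Si8-H9 bond gives Si8 three hydrogens. S9 now bears two bonds, and both atoms are formally neutral.

Barriers from the reactant at its lowest located minimum, in electronic energy, in the gas phase, on geometries optimised at B3LYP-D3(BJ)/def2-SVP. At B3LYP/def2-SVP this step's barrier is 14.3 kcal/mol, at B3LYP-D3(BJ)/def2-SVP 15.2 kcal/mol: a move by +0.9 kcal/mol. In its class the 141 steps computed alike have a median move of +0.7 kcal/mol; eight of ten moves range from -0.7 kcal/mol to +2.0 kcal/mol: this step lies inside that span. The median move of the class, +0.7 kcal/mol, falls short of the allowance in size, so the allowance weighs more; take the barrier at B3LYP/def2-SVP of a next step computed alike and add the median of its class; the barrier at B3LYP-D3(BJ)/def2-SVP should lie within 1.4 kcal/mol of that: in the class itself that held for eight of ten or more of the steps. By themselves this step's two barriers differ by 0.9 kcal/mol; the sum with the median, 15.0 kcal/mol, is 0.2 kcal/mol off, within the allowance. This step is one of the 141 steps counted.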